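The ketone `COC[C:9](=[O:7])C(C)C` carries a methoxymethyl group and an isopropyl group on its carbonyl carbon C9, and the ketone `COC[C:9](=[O:7])CC(C)C` carries the same methoxymethyl group and an isobutyl group on C9. Each ketone meets methanol, `CO`, and the isopropyl member is drawn in full as `[CH3:8][OH:5].COC[C:9](C(C)C)=[O:7]>>[CH2:8]=[O:5].COC[C@@H:9](C(C)C)[OH:7]`. Two hydrogens change partners in the same step: H8 moves from C8 to C9, and H5 moves from O5 to O7. H8-C9 and H5-O7 form, H8-C8 and O5-H5 break, C8-O5 rises to a double bond, and C9-O7 drops to a single bond. The products are `C=O` with `COC[C@H](O)C(C)C` in the isopropyl member and `COC[C@@H](O)CC(C)C` in the isobutyl member.

The varied group stands on C9, an atom that gains a bond. In the isopropyl group the branching carbon is bonded to C9 itself; in the isobutyl group a methylene carbon stands between C9 and the branching carbon. What does this one change do to the barrier, to the transition state and to the end of the step?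

Throughout, energies are given in electronic energy at ωB97M-V/def2-TZVP//B3LYP-D3(BJ)/def2-SVP in the gas phase, unless something else is named, and a barrier is counted from the separated molecules. In the calculation, going from the isobutyl member to the isopropyl member lowers the barrier in electronic energy above the separated molecules at ωB97M-V/def2-TZVP//B3LYP-D3(BJ)/def2-SVP in the gas phase by 1.1 kcal/mol, from 31.3 kcal/mol to 30.2 kcal/mol.

By bond order is meant the Wiberg bond order in the IAO basis, at B3LYP-D3(BJ)/def2-SVP. The transition states come next, starting at the atom that carries the varied group. H8 is the hydrogen that arrives at C9, and its two bonds are the ones to ask about. How do H8-C8 and H8-C9 stand in each member? H8-C8 and H8-C9 are about equally far along at the transition state of the isobutyl member, and at the transition state of the isopropyl member, H8-C8 and H8-C9 are about equally far along. The other hydrogen, H5, travels between O5 and O7. How do its two bonds stand? At the transition state of the isobutyl member, H5-O7 and O5-H5 are about equally far along, and at the transition state of the isopropyl member, H5-O7 and O5-H5 are about equally far along. Setting the members side by side, the two members are about the same in the H8-C9 distance, the H5-O7 distance, the H8-C8 distance, the O5-H5 distance, the share of its change in bond order that H8-C9 has made, the share of its change in bond order that H5-O7 has made, the share of its change in bond order that H8-C8 has made and the share of its change in bond order that O5-H5 has made, all at the transition state. Along the path, the transition state is central in both members.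

Where does the step end? The reaction energy in electronic energy between the separate, relaxed molecules of the two sides at ωB97M-V/def2-TZVP//B3LYP-D3(BJ)/def2-SVP in the gas phase for the isobutyl member, 6.5 kcal/mol, and that for the isopropyl member, 6.1 kcal/mol, are about the same. Finally, the barriers of the two members stand side by side once again: the barrier in electronic energy above the separated molecules at B3LYP-D3(BJ)/def2-SVP in the gas phase for the isobutyl member, 22.3 kcal/mol, and that for the isopropyl member, 21.5 kcal/mol, are about the same.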